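`COC[C:8]1=[CH:6][C@@H:4]2O[C@H:9]1[CH:7]=[CH:5]2`

The methoxymethyl group sits on C8, a ring carbon doubly bonded to C6. C8 is bonded to the bridgehead C9 and C6 to the bridgehead C4, and the oxygen bridges C4 and C9. The other double bond, C5-C7, carries only hydrogens, with C5 bonded to C4 and C7 bonded to C9. The step as drawn is `COC[C:8]1=[CH:6][C@@H:4]2O[C@H:9]1[CH:7]=[CH:5]2>>COC[c:8]1[cH:6][cH:4]o[cH:9]1.[CH:5]#[CH:7]`. The step drawn here, read from left to right, is a retro-Diels-Alder loss of an alkyne from a 7-oxanorbornadiene to a furan. Two bonds break, C4-C5 and C9-C7. C5-C7 rises to a triple bond in the alkyne. In the furan ring, C4-C6 and C8-C9 rise to double bonds and C6-C8 drops to a single bond, with the methoxymethyl group still on C8.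

The forecaster reasoned that the reaction energy would rest on bonding alone. It expected two carbon-carbon sigma bonds to be given up for one extra pi bond, the furan ring and the release of the bicyclic cage. The forecaster concluded that these gains would make up for the lost bonds only in part, which would leave the products above the reactant. For the barrier, the cage and the forming furan should stabilise the transition state. The methoxymethyl group on C8 should be remote from the breaking bonds and should have only a small effect.

How high is the saddle point? Energies are given in electronic energy at ωB97M-V/def2-TZVP//B3LYP-D3(BJ)/def2-SVP in the gas phase, unless something else is named, and a barrier is counted from the reactant at its lowest located minimum. The calculation finds a barrier in electronic energy above the reactant at its lowest located minimum at ωB97M-V/def2-TZVP//B3LYP-D3(BJ)/def2-SVP in the gas phase that comes to 41.9 kcal/mol. The blind forecast of 35.0 kcal/mol for the barrier in electronic energy above the reactant at its lowest located minimum at ωB97M-V/def2-TZVP//B3LYP-D3(BJ)/def2-SVP in the gas phase was 6.9 kcal/mol too low.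

That figure is a bare electronic energy, and the other kinds of energy start from it. Zero-point energy is the vibrational energy that a molecule keeps even at absolute zero. With that term included, the step shows a barrier in electronic energy with zero-point energy above the reactant at its lowest located minimum at ωB97M-V/def2-TZVP//B3LYP-D3(BJ)/def2-SVP in the gas phase that comes to 38.7 kcal/mol. On the geometry's own level, going from electronic energy to electronic energy with zero-point energy at B3LYP-D3(BJ)/def2-SVP in the gas phase lowers the barrier, counted from the reactant at its lowest located minimum, by 3.2 kcal/mol. The enthalpy version is a barrier in enthalpy above the reactant at its lowest located minimum at ωB97M-V/def2-TZVP//B3LYP-D3(BJ)/def2-SVP in the gas phase that comes to 39.3 kcal/mol. For enthalpy, going from electronic energy to enthalpy at B3LYP-D3(BJ)/def2-SVP in the gas phase lowers the barrier, counted from the reactant at its lowest located minimum, by 2.6 kcal/mol. Free energy brings a barrier in free energy (harmonic, 1 atm) above the reactant at its lowest located minimum at ωB97M-V/def2-TZVP//B3LYP-D3(BJ)/def2-SVP in the gas phase that comes to 38.1 kcal/mol. The matching shift is plain too: going from electronic energy to free energy (harmonic, 1 atm) at B3LYP-D3(BJ)/def2-SVP in the gas phase lowers the barrier, counted from the reactant at its lowest located minimum, by 3.9 kcal/mol. Treating the low modes after Grimme yields a barrier in free energy (low modes after Grimme, 1 atm) above the reactant at its lowest located minimum at ωB97M-V/def2-TZVP//B3LYP-D3(BJ)/def2-SVP in the gas phase that comes to 38.1 kcal/mol. For that treatment, going from electronic energy to free energy (low modes after Grimme, 1 atm) at B3LYP-D3(BJ)/def2-SVP in the gas phase lowers the barrier, counted from the reactant at its lowest located minimum, by 3.8 kcal/mol. The other standard state gives a barrier in free energy (harmonic, 1 M) above the reactant at its lowest located minimum at ωB97M-V/def2-TZVP//B3LYP-D3(BJ)/def2-SVP in the gas phase that comes to 38.1 kcal/mol. With the Grimme treatment it gives a barrier in free energy (low modes after Grimme, 1 M) above the reactant at its lowest located minimum at ωB97M-V/def2-TZVP//B3LYP-D3(BJ)/def2-SVP in the gas phase that comes to 38.1 kcal/mol.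

The choice of functional and basis set is a separate matter. Keeping the structures of the saddle point and of the minima on both sides as B3LYP-D3(BJ)/def2-SVP gave them, the barrier in electronic energy above the reactant at its lowest located minimum in the gas phase is 37.1 kcal/mol at B3LYP-D3(BJ)/def2-SVP, 39.0 kcal/mol at B3LYP-D3(BJ)/6-31G(d), 43.8 kcal/mol at ωB97X-D/def2-SVP, 42.4 kcal/mol at ωB97X-D/def2-TZVP and 41.9 kcal/mol at ωB97M-V/def2-TZVP. Set against the level of the geometries, in electronic energy in the gas phase, the change from B3LYP-D3(BJ)/def2-SVP to B3LYP-D3(BJ)/6-31G(d)//B3LYP-D3(BJ)/def2-SVP raises the barrier, counted from the reactant at its lowest located minimum, by 1.9 kcal/mol. Likewise, in electronic energy in the gas phase, the change from B3LYP-D3(BJ)/def2-SVP to ωB97X-D/def2-SVP//B3LYP-D3(BJ)/def2-SVP raises the barrier, counted from the reactant at its lowest located minimum, by 6.7 kcal/mol. The triple-zeta basis gives the last comparison: in electronic energy in the gas phase, the change from B3LYP-D3(BJ)/def2-SVP to ωB97X-D/def2-TZVP//B3LYP-D3(BJ)/def2-SVP raises the barrier, counted from the reactant at its lowest located minimum, by 5.4 kcal/mol.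

Beyond the saddle point lie the products. The step carries a 12.8 kcal/mol reaction energy in electronic energy between the minima at the two ends of the path at ωB97M-V/def2-TZVP//B3LYP-D3(BJ)/def2-SVP in the gas phase. The geometry's own level gives a 9.0 kcal/mol reaction energy in electronic energy between the minima at the two ends of the path at B3LYP-D3(BJ)/def2-SVP in the gas phase. The step also has a 16.2 kcal/mol reaction energy in electronic energy between the separate, relaxed molecules of the two sides at ωB97M-V/def2-TZVP//B3LYP-D3(BJ)/def2-SVP in the gas phase. The blind forecast of 10.0 kcal/mol for the reaction energy in electronic energy between the separate, relaxed molecules of the two sides at ωB97M-V/def2-TZVP//B3LYP-D3(BJ)/def2-SVP in the gas phase was 6.2 kcal/mol too low.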